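How far does the barrier of this ring's loss of nitrogen differ between two kinds of calculation, and what do I allow for on a next step of the same sort?

Start with the groups that sit on and next to the reacting atoms, and read them off the reaction as drawn: `O=C[C:8]1=[C:9](c2ccccc2)[CH2:6][N:2]=[N:3][CH2:1]1>>O=C[C:8]([C:9](c1ccccc1)=[CH2:6])=[CH2:1].[N:2]#[N:3]`. As drawn, from left to right, this step is a retro-Diels-Alder loss of dinitrogen from a 3,6-dihydropyridazine to a diene.

The reactant is a six-membered ring of four carbons and two nitrogens. Going round it, the atoms are C8, C9, C6, N2, N3 and C1, and C1 closes the ring back onto C8. A formyl group stands on C8 and a phenyl group stands on C9, and these two ring carbons share the carbon-carbon double bond of the ring. The two substituents therefore sit on neighbouring atoms. C1 and C6 are methylene carbons, each with two hydrogens and no substituent. C1 is bonded to C8 and N3, and C6 is bonded to C9 and N2. N2 and N3 share the nitrogen-nitrogen double bond and carry neither hydrogen nor substituent. The drawing shows no formal charge anywhere.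

Now read across the arrow. Two bonds break, C6-N2 and C1-N3. C6-C9 rises to a double bond, C8-C1 rises to a double bond, and C9-C8 drops to a single bond. N3-N2 becomes the triple bond of dinitrogen, `N#N`, which leaves as a molecule of its own. The other product is the open-chain diene `[CH2:1]=[C:8](C=O)[C:9](=[CH2:6])c1ccccc1`, whose two new double bonds end in the methylene carbons C1 and C6. The bonds of the formyl and phenyl groups are absent from the list of changes.

Geometries from B3LYP-D3(BJ)/def2-SVP; on them electronic energies in the gas phase, barriers from the reactant at its lowest located minimum. This step's barrier reads 10.7 kcal/mol at B3LYP-D3(BJ)/def2-SVP and 8.9 kcal/mol at B3LYP-D3(BJ)/def2-TZVP, a move by -1.8 kcal/mol. Eight of ten of the 326 steps of its class computed alike show a move between -2.0 kcal/mol and -1.2 kcal/mol, with a median of -1.7 kcal/mol: this step lies inside that span. A next step of this class computed alike: its barrier at B3LYP-D3(BJ)/def2-SVP plus the class's median, give or take 0.5 kcal/mol, is what to expect at B3LYP-D3(BJ)/def2-TZVP: it held in eight of ten or more of these steps. Held against this step: the sum, 9.0 kcal/mol, lies 0.1 kcal/mol from the barrier at B3LYP-D3(BJ)/def2-TZVP, 8.9 kcal/mol: inside the allowance.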